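Which bonds change in `CC[C:7]#[CH:1].Cl[B:8](Cl)[Cl:4]>>CC/[C:7](=[CH:1]/[Cl:4])[B:8](Cl)Cl`, and where does the barrier of this step stand among the steps of its class?

C7-B8 and C1-Cl4 have to be made, and B8-Cl4 has to be broken. The step drawn here, read from left to right, is a haloboration of an alkyne, boron and the halogen adding to one side over four centres. The alkyne has its triple bond between C1 and C7: C1 is the terminal carbon and bears a hydrogen, and C7 bears an ethyl group. The other molecule is boron trichloride, in which B8 bears three chlorine atoms, one of them Cl4. In the product, C7 bears B8 beside the ethyl group, with two chlorine atoms on B8; C1 bears Cl4 beside its hydrogen; and C7-C1 is drawn as a double bond.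

Geometries from B3LYP-D3(BJ)/def2-SVP; on them electronic energies in the gas phase, barriers from the separated molecules. Between B3LYP-D3(BJ)/def2-SVP and B3LYP-D3(BJ)/def2-TZVP this step's barrier moves by +4.1 kcal/mol: from 13.5 kcal/mol to 17.6 kcal/mol. In its class 87 steps are computed alike, median move +4.1 kcal/mol; eight of ten are found in the span from +2.8 kcal/mol to +5.2 kcal/mol: this step lies inside that span. Take the barrier at B3LYP-D3(BJ)/def2-SVP of a next step computed alike and add the median of its class; the barrier at B3LYP-D3(BJ)/def2-TZVP should lie within 1.3 kcal/mol of that: it held in eight of ten or more of these steps. Before anything is added, this step's two barriers stand 4.1 kcal/mol apart; the sum with the median is 17.6 kcal/mol, 0.0 kcal/mol the distance left: within the allowance. This step is one of the 87 steps counted.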